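I start from what is drawn: `c1coc(-c2c[c:5]([O:7][CH2:2][CH:3]=[CH2:1])[cH:9][cH:10][cH:11]2)n1>>C1=C(c2ncco2)[CH:11]=[CH:10][C@H:9]([CH2:1][CH:3]=[CH2:2])[C:5]1=[O:7]`. O7 sits on ring carbon C5 and carries the allyl chain, with C2 on the oxygen, then C3, then the methylene end C1. C3-C1 is the double bond of that chain. C9 is the ring carbon next to C5, and it bears a hydrogen. The oxazole ring stands on the ring carbon opposite C9.

Now I read the changes off the two sides. C9-C1 forms and O7-C2 breaks. C5-O7 rises to a double bond, and so does C2-C3. C3-C1 drops to a single bond, and so do C9-C5 and C9-C10. C10-C11 rises to a double bond. The product is a ring ketone with the allyl group and a hydrogen on C9.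

As drawn, from left to right, this step is a Claisen-type [3,3]-sigmatropic rearrangement of an allyl vinyl or allyl aryl ether, sulfide or amine.

At the saddle point, the six atoms of the ring in which the bonds form and break lie roughly as in the boat form of cyclohexane.

How high is that saddle point? What happens to the number when I change the kind of energy? I need a convention before I answer. Here the level is ωB97M-V/def2-TZVP//B3LYP-D3(BJ)/def2-SVP in the gas phase, energies are told in electronic energy and a barrier is measured from the reactant at its lowest located minimum, save where something else is named.

The climb comes out as a barrier that comes to 45.3 kcal/mol in electronic energy above the reactant at its lowest located minimum at ωB97M-V/def2-TZVP//B3LYP-D3(BJ)/def2-SVP in the gas phase.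

I add zero-point energy next. That step gives a barrier that comes to 43.5 kcal/mol in electronic energy with zero-point energy above the reactant at its lowest located minimum at ωB97M-V/def2-TZVP//B3LYP-D3(BJ)/def2-SVP in the gas phase.

On to enthalpy. I write down a barrier that comes to 43.2 kcal/mol in enthalpy above the reactant at its lowest located minimum at ωB97M-V/def2-TZVP//B3LYP-D3(BJ)/def2-SVP in the gas phase.

Now free energy, harmonic treatment. I note a barrier that comes to 44.3 kcal/mol in free energy (harmonic, 1 atm) above the reactant at its lowest located minimum at ωB97M-V/def2-TZVP//B3LYP-D3(BJ)/def2-SVP in the gas phase.

I check the same move at the geometry level too. Going from electronic energy to free energy (harmonic, 1 atm) at B3LYP-D3(BJ)/def2-SVP in the gas phase moves the barrier, counted from the reactant at its lowest located minimum, by 1.0 kcal/mol: the two values count as about the same.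

Then the low modes. I take a barrier that comes to 44.0 kcal/mol in free energy (low modes after Grimme, 1 atm) above the reactant at its lowest located minimum at ωB97M-V/def2-TZVP//B3LYP-D3(BJ)/def2-SVP in the gas phase.

One choice remains. The standard state of a free energy is the reference condition for each species, and for a dissolved species that condition is a fixed concentration.

I switch to it for the harmonic treatment and get a barrier that comes to 44.3 kcal/mol in free energy (harmonic, 1 M) above the reactant at its lowest located minimum at ωB97M-V/def2-TZVP//B3LYP-D3(BJ)/def2-SVP in the gas phase.

The low-mode treatment gives a barrier that comes to 44.0 kcal/mol in free energy (low modes after Grimme, 1 M) above the reactant at its lowest located minimum at ωB97M-V/def2-TZVP//B3LYP-D3(BJ)/def2-SVP in the gas phase.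

Now I look at where the step leads.

The step has a reaction energy of 11.2 kcal/mol in electronic energy between the minima at the two ends of the path at B3LYP-D3(BJ)/def2-SVP in the gas phase.

It also has a reaction energy of 10.2 kcal/mol in electronic energy between the minima at the two ends of the path at ωB97M-V/def2-TZVP//B3LYP-D3(BJ)/def2-SVP in the gas phase.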